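The forecaster could see the drawn structures, the list of bonds that change and the method to be used. It could see no energy, no length and no bond order. The reactants are propene, `C[CH:3]=[CH2:9]`, and a diimine, `[H]/N=C(C)/[C:6](C)=[N:7]/[H]`. The products are propyne, `C[C:3]#[CH:9]`, and an amino imine, `[H]/N=C(\C)[CH:6](C)[NH2:7]`. Read off the drawings, C3-H3 breaks and C9-H9 breaks on the propene side, while C6-H3 forms and N7-H9 forms on the diimine side. The reacting atoms C3, H3, C6, N7, H9 and C9 make up a ring of six at the transition state.

On the barrier, the forecaster reasoned that strong vinylic carbon-hydrogen bonds have to be given up to a partner that is only moderately activated. It thought that hydrogen transfers of this kind between closed-shell molecules carry a high intrinsic cost, and that the energy needed to make an alkyne from an alkene would come on top. The forecaster expected the contact between the two molecules to give back only a small amount.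

On the look of the transition state, the forecaster argued that an energy-consuming step should have a late, product-like saddle point. The hydrogens were expected to be largely detached from propene there.

On the two lengths, the forecaster reasoned that the lone pair on N7 should make it the better place to receive a proton-like hydrogen, so H9 should sit at nearly a full bond's distance from N7. The forecaster pictured the transfer of H3 as hydride-like and more symmetric, but it expected C3-H3 to be substantially stretched in a late transition state. It thought the methyl group on C3 would help by stabilising positive character there.

The RGD1 data set reports no path followed from this saddle point at a DFT level; it assigned the saddle point to this reaction with a trained classifier. The saddle point and the energies are the set's: electronic energies at B3LYP-D3/TZVP in the gas phase, each side as the set optimised it, each molecule on its own. Ours, at B3LYP-D3(BJ)/def2-SVP on the set's geometries, are the bond orders (Wiberg, IAO basis) and the IAO charges.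

Take the nitrogen side of the ring to begin with. The optimised saddle point has N7-H9 measuring 1.13 Å at the transition state, with an N7-H9 bond order of 0.67. The forecast of 1.15 Å for N7-H9 was 0.02 Å too long, which counts as a hit.

Next the hydrogen shared between the two carbons. The geometry shows C3-H3 measuring 1.31 Å and C6-H3 measuring 1.40 Å. On the breaking bond of this pair: the forecast of 1.55 Å for C3-H3 was 0.24 Å too long.

How far has each bond come? N7-H9 stands at 72% of its change in bond order, and C9-H9 stands at 73% of its change in bond order. For the carbon-to-carbon transfer, C3-H3 stands at 48% of its change in bond order, and C6-H3 stands at 45% of its change in bond order. On average the four forming and breaking bonds stand at 59% of their change in bond order. The blind forecast that the transition state would be late does not hold: the saddle point is central.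

Now the energies. The product side comes out with a reaction energy of 20.6 kcal/mol. The way back has a 33.3 kcal/mol reverse barrier above the separate products. In the forward direction the calculation gives a barrier above the separate reactants that comes to 53.9 kcal/mol. As for that height, the blind forecast of 70.0 kcal/mol for the barrier was 16.1 kcal/mol too high.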